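Which groups sit on or next to the reacting atoms in this step? The step as drawn is `C[C:5]([CH3:3])=[CH:8]/[CH:2]=[N:6]/c1cccc(C#N)c1>>C[C:5](=[CH2:3])/[CH:8]=[CH:2]\[NH:6]c1cccc(C#N)c1`.

The step drawn here, read from left to right, is a [1,5] sigmatropic shift of hydrogen from a methyl group, cis to the imine carbon and facing the lone pair of nitrogen, to the nitrogen of a 1-azadiene, giving a dienamine.

C3 is a methyl carbon on C5, and it carries H3. C5 bears a second methyl group and a double bond to C8. C8 carries one hydrogen and is joined to C2, which carries one hydrogen and a double bond to N6. N6 bears a phenyl ring with a cyano group at the meta position.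

Which bonds change between the named atoms? The H3-C3 bond breaks and the H3-N6 bond forms. C3-C5 rises to a double bond, C5-C8 drops to a single bond, C8-C2 rises to a double bond, and C2-N6 drops to a single bond.

What is new in the product? The product is a dienamine: C3 is now a methylene end on C5, and N6 bears the former H3 beside C2 and the ring.

Gas phase, electronic energies, barriers from the reactant at its lowest located minimum; the geometries come from B3LYP-D3(BJ)/def2-SVP. From B3LYP/def2-SVP to B3LYP-D3(BJ)/def2-SVP this step's barrier goes from 26.0 kcal/mol to 25.4 kcal/mol: by -0.6 kcal/mol. Computed alike, 193 steps of its class show a median move of -0.7 kcal/mol; the middle eight tenths reach from -1.4 kcal/mol to -0.4 kcal/mol: this step lies inside that span. The class's median added to the barrier at B3LYP/def2-SVP estimates the barrier at B3LYP-D3(BJ)/def2-SVP for a next step computed alike, 0.7 kcal/mol being the allowance: for eight of ten or more of the counted steps the allowance was enough. By themselves this step's two barriers differ by 0.6 kcal/mol; once the median is added the distance is 0.1 kcal/mol (the sum: 25.3 kcal/mol): within the allowance. This step belongs to the 193 steps counted.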